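Consider the fragmentation `C[CH2:7][C:4](=O)[NH:1][CH:6]=[O:5]>>[O+:5]#[C-:6].C[CH3:7].O=[C:4]=[NH:1]`, in which one acyclic molecule gives three. How high is the barrier of this step, and what is its reaction energy? What follows is electronic energy at B3LYP-D3/TZVP in the gas phase wherever nothing else is named, with each barrier counted from the reactant as the data set optimised it on its own. The saddle point and the energies, at B3LYP-D3/TZVP, come from the RGD1 data set, which assigned the saddle point to this reaction with a trained classifier and reports no path followed from it at a DFT level; ours, on the data set's geometries, are the bond orders and charges, at B3LYP-D3(BJ)/def2-SVP.

The solution begins with the drawn structures. In the reactant `C[CH2:7][C:4](=O)[NH:1][CH:6]=[O:5]` the nitrogen N1 carries two acyl groups. One is the propanoyl group, in which the carbonyl carbon C4 is bonded to the methylene carbon C7. The other is the formyl group, in which C6 bears H6 and the oxygen O5. The products are carbon monoxide `[O+:5]#[C-:6]`, ethane `C[CH3:7]` and isocyanic acid `O=[C:4]=[NH:1]`. Setting the two sides next to each other gives the list of changes. C6-H6 breaks, N1-C6 breaks and C7-C4 breaks, while C7-H6 forms. The formyl carbon therefore gives up both its hydrogen and its nitrogen, and the ethyl group exchanges C4 for H6. The atoms N1, C6, H6, C7 and C4 close a ring of five at the transition state.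

Three questions are open. Where does H6 sit between its two carbons at the saddle point? How much remains there of C7-C4 and of N1-C6? What does the whole rearrangement cost?

For the hydrogen, the geometry shows that C6-H6 at the transition state, 1.40 Å, is longer than C7-H6, 1.35 Å. A word on method is needed here: the bond orders are of Wiberg's kind, in the IAO basis and the charges are IAO charges, at B3LYP-D3(BJ)/def2-SVP on the data set's geometries. The calculation gives a C7-H6 bond order of 0.44 at the transition state and a C6-H6 bond order of 0.44.

For the skeleton, the saddle point has a C7-C4 distance of 2.18 Å and an N1-C6 distance of 1.76 Å. In bond orders, the bond order of C7-C4 at the transition state, 0.35, is smaller than that of N1-C6, 0.59. What of the carbon-oxygen bond of the formyl group and the carbon-nitrogen bond of the propanoyl group, which remain in the fragments? The calculation gives a C6-O5 bond order of 2.16 at the transition state and an N1-C4 bond order of 1.55. How is charge distributed over the ethyl carbon and the carbon it leaves? The calculation finds C7 with a charge of -0.43 e and C4 with a charge of 0.47 e. As to the position of the saddle point between the two sides, on average the four forming and breaking bonds stand at 52% of their change in bond order, and the saddle point is central.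

There remains the cost of three bonds breaking against one forming. The calculation gives a barrier of 94.0 kcal/mol in electronic energy at B3LYP-D3/TZVP in the gas phase (above the reactant as the data set optimised it on its own). For the balance of the two sides it gives a reaction energy of 24.3 kcal/mol in electronic energy at B3LYP-D3/TZVP in the gas phase (between the molecules of the two sides, each as the data set optimised it on its own). For the back reaction, in which three molecules recombine, it gives a reverse barrier in electronic energy at B3LYP-D3/TZVP in the gas phase (above the separate products, each as the data set optimised it on its own) that comes to 69.7 kcal/mol.

Answer: a barrier of 94.0 kcal/mol in electronic energy at B3LYP-D3/TZVP in the gas phase (above the reactant as the data set optimised it on its own); a reaction energy of 24.3 kcal/mol in electronic energy at B3LYP-D3/TZVP in the gas phase (between the molecules of the two sides, each as the data set optimised it on its own).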